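`FC(F)[C:7]#[N+:6][S-:4].FC(F)(F)[N:5]=[CH2:1]`

Student: When these two molecules join, what happens to their bonds, and where on the way does the barrier top out?

Tutor: The bonds to be made are C7-C1 and S4-N5, and you can read them off the reaction as drawn: `FC(F)[C:7]#[N+:6][S-:4].FC(F)(F)[N:5]=[CH2:1]>>FC(F)[C:7]1=[N:6][S:4][N:5](C(F)(F)F)[CH2:1]1`. Two bonds form, and two bonds already present change with them. C1-N5, drawn double on the left, drops to a single bond. C7-N6, drawn triple on the left, is drawn double on the right. As drawn, from left to right, this step is a 1,3-dipolar cycloaddition of a nitrile sulfide to an imine. This way round is computed here as a rival to the other one; whether partners of these two kinds take it in an experiment is not said here.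

Take the left-hand molecule, `FC(F)[C:7]#[N+:6][S-:4]`. Its chain runs from C7 through N6 to S4. C7 carries the difluoromethyl group, N6 bears a formal plus charge and S4 bears a formal minus charge. In the other molecule, `[CH2:1]=[N:5]C(F)(F)F`, C1 is a methylene end, doubly bonded to N5, and N5 carries the trifluoromethyl group. The two ends of the chain are C7 and S4, and the two ends of the double bond are C1 and N5.

The drawn product, `FC(F)[C:7]1=[N:6][S:4][N:5](C(F)(F)F)[CH2:1]1`, holds a five-membered ring. Walk round it: C7, N6, S4, N5, C1, and back to C7. The difluoromethyl group still stands on C7 and the trifluoromethyl group still stands on N5. S4 is bonded to N6 and N5, and the formal charges on N6 and S4 are gone from the drawing.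

All of that comes from the drawings alone, and from here on we follow the calculation. What follows is electronic energy at B3LYP-D3(BJ)/def2-SVP in the gas phase wherever nothing else is named, with each barrier counted from the complex of the two partners. By bond order is meant the Wiberg bond order in the IAO basis. Along the path the bonds change in one stage.

Look at C7 and C1, and at S4 and N5: at 3% of the stretch of the path in which the bonds change the electronic energy at B3LYP-D3(BJ)/def2-SVP in the gas phase is 3.7 kcal/mol above the complex of the two partners, with C7-C1 at 2.62 Å (bond order 0.06), S4-N5 at 3.04 Å (0.05).

Where does the transition state lie? The transition state lies at 34% of the stretch of the path in which the bonds change.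

How high is that saddle point? The calculation gives a barrier of 8.2 kcal/mol in electronic energy above the complex of the two partners at B3LYP-D3(BJ)/def2-SVP in the gas phase. Beside it stands a barrier of 10.7 kcal/mol in electronic energy above the complex of the two partners at ωB97M-V/def2-TZVP//B3LYP-D3(BJ)/def2-SVP in the gas phase.

How far have the two forming bonds changed at that saddle point? The two forming bonds have made 29% of their change in bond order at the transition state, on average: by that measure (under 40% early, over 60% late) it is early; where it lies on the way, in per cent of the stretch, is another measure.

Now return to C7-C1 and S4-N5: at 48% of the stretch of the path in which the bonds change the electronic energy at B3LYP-D3(BJ)/def2-SVP in the gas phase is 3.8 kcal/mol above the complex of the two partners, with C7-C1 at 1.82 Å (bond order 0.65), S4-N5 at 2.65 Å (0.40).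

At 48% of that stretch the path is not yet at its end: the energy there lies 37.7 kcal/mol above the minimum at the product end of the path. The step as a whole comes out with a reaction energy of -33.9 kcal/mol in electronic energy between the minima at the two ends of the path at B3LYP-D3(BJ)/def2-SVP in the gas phase. This step's reaction energy is better taken from ωB97M-V/def2-TZVP, which on the same geometries gives -46.1 kcal/mol.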